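The bonds to be made and broken are read off the reaction `COC(=O)[C@:4]12[C@@H](C)[C@H](OC)[C@H:5]([CH:6]=[CH:9]1)[O:8][C:1]2=O>>COC(=O)[C:4]1=[CH:9][CH:6]=[CH:5][C@@H](OC)[C@@H]1C.O=[C:1]=[O:8]`: C4-C1 and C5-O8 break, and the drawing joins no pair of atoms that were unbonded in the reactant. The reactant is a lactone whose carbonyl carbon C1 is joined to C4 and to the ring oxygen O8, while O8 is joined to C5. Two further chains link C4 and C5. One runs through C9 and C6, which share a carbon-carbon double bond and bear one hydrogen each. The other runs through two saturated ring carbons: the one next to C4 bears a methyl group, the one next to C5 a methoxy group. C4 carries a methyl ester group as its fourth substituent and has no hydrogen; C5 bears one hydrogen. With the two bonds gone, C1 and O8 depart as carbon dioxide, and O8-C1 rises to a double bond. On the carbon skeleton, C4-C9 rises to a double bond, C6-C5 rises to a double bond, and C9-C6 drops to a single bond. The second product is a ring of six carbon atoms with two double bonds. In it, C4 is a doubly bonded carbon carrying the ester group, and C5 is a doubly bonded carbon carrying one hydrogen. 42 reactions that we have computed ourselves make up a card (the numbers of one class's reactions, counted together) of this reaction's class: each is, as drawn, a retro-Diels-Alder loss of carbon dioxide from the bicyclic adduct of a 2-pyrone and an alkene; they all start from the adduct of a 2-pyrone and an (E)-1,2-disubstituted alkene. Energies are electronic energies at ωB97M-V/def2-TZVP//B3LYP-D3(BJ)/def2-SVP in the gas phase; a barrier counts from the minimum at the reactant end of the path. Half of the card's barriers lie under 38.3 kcal/mol, half over it; the middle eight tenths reach from 35.5 kcal/mol to 39.2 kcal/mol. The card's test on itself: each member is left out in turn and given the median of the others; the mean absolute error is 1.2 kcal/mol, and 76% of the estimates lie within two kcal/mol. For this reaction the estimate, the median of the other members, is 38.3 kcal/mol. For this reaction the calculation gives a barrier of 36.5 kcal/mol. Of the card's barriers eight in ten fill a range, and this one lies inside it. By 1.8 kcal/mol the estimate is too high: a miss larger than the card's mean error, 1.2 kcal/mol. At the saddle point, C4-C1: between 1.77 Å and 1.89 Å in eight of ten of the card's reactions, 1.79 Å by the card's estimate, 1.82 Å in the calculation; C5-O8: between 2.08 Å and 2.22 Å in eight of ten of the card's reactions, 2.18 Å by the card's estimate, 2.13 Å in the calculation.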